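How does this five-membered ring come apart, and how high is the climb?

Good question, and we can begin with the drawing alone: `O=[c:4]1[o:3][c:1](-c2cccc(-c3ccc(Cl)cc3)c2)[n:9][s:2]1>>O=[C:4]=[O:3].Clc1ccc(-c2cccc([C:1]#[N+:9][S-:2])c2)cc1`. Take the atoms one at a time and see what sits on each. C1 carries the aryl group, a benzene ring that holds a para-chlorophenyl ring at its meta position. C1 has O3 on one side and N9 on the other. The carbonyl carbon C4 sits between O3 and S2, and it carries the exocyclic oxygen. S2 is bonded to N9, and that closes the ring. The ring as drawn has five atoms.

Now look across the arrow. The carbon dioxide on the right holds C4 and O3, so C1-O3 and S2-C4 are the two bonds that break. C1, N9 and S2 stay with the aryl group. There C1-N9 is drawn as a triple bond, with a formal plus charge on N9 and a formal minus charge on S2. C4-O3 is drawn as a double bond in the carbon dioxide.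

The step drawn here, read from left to right, is a loss of carbon dioxide from a 1,3,4-oxathiazol-2-one to a nitrile sulfide.

What might one look for, with only these structures in hand? Here is how a forecaster went about it. The forecaster reasoned that the strength of the two breaking bonds would be the main control. The forecaster thought that S2-C4 would be the longer and weaker of the two. It reasoned that the carbonyl group would pull electron density away from that bond. So S2-C4 should stretch first, and C1-O3 should follow as the nitrile triple bond develops. The forecaster concluded that the path would run through one saddle in one stage, with no intermediate. It argued that the nitrile sulfide would be a high-energy species and that the step would cost energy in spite of the stability of carbon dioxide. The transition state should therefore lie toward the product side. The forecaster judged the height of the barrier from the sustained heating that such a ring would need.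

Now let us walk along the path and compare. We need two conventions for that walk. To begin with, unless something else is named, an energy here is an electronic energy at B3LYP-D3(BJ)/def2-SVP in the gas phase, and a barrier is counted from the minimum at the reactant end of the path. Also, bond orders are Wiberg bond orders in the IAO basis and charges are IAO charges.

Where on the path is the saddle? The transition state lies at 48% of the stretch of the path in which the bonds change. Stop there and look at the two ring bonds, at their distances and at the bond order each one keeps. At 48% of the stretch of the path in which the bonds change the electronic energy at B3LYP-D3(BJ)/def2-SVP in the gas phase is 33.8 kcal/mol above the minimum at the reactant end of the path, with C1-O3 at 2.05 Å (bond order 0.27), S2-C4 at 2.19 Å (0.53).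

Now for the height of that saddle, the number you asked about. The climb comes out as a 33.8 kcal/mol barrier in electronic energy above the minimum at the reactant end of the path at B3LYP-D3(BJ)/def2-SVP in the gas phase. Beside it stands a 41.3 kcal/mol barrier in electronic energy above the minimum at the reactant end of the path at ωB97M-V/def2-TZVP//B3LYP-D3(BJ)/def2-SVP in the gas phase. On the height of the saddle, the blind forecast of 32.0 kcal/mol for the barrier in electronic energy above the minimum at the reactant end of the path at B3LYP-D3(BJ)/def2-SVP in the gas phase lies 1.8 kcal/mol under the calculated value and counts as a hit.

For the place of the saddle on the path, the blind forecast that the transition state would be late holds: judged by how far the bond changes have come, the transition state is late.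

Do the two ring bonds change together, or one after the other? Take each bond in turn. C1-O3 is half changed at 32% of the stretch of the path in which the bonds change, and S2-C4 is half changed at 49% of that stretch. At the transition state, C1-O3 is further along than S2-C4. Turning to the sequence, the blind forecast that S2-C4 would change before C1-O3 along the path does not hold: along the path S2-C4 lags behind C1-O3. The forecast that the path would run in one stage holds: along the path the bonds change in one stage.

Now go on past the saddle and keep your eye on the same two distances and the same two bond orders. Ask how much of each ring bond remains near the far edge of the stretch, and how high the energy stands there. At 99% of the stretch of the path in which the bonds change the electronic energy at B3LYP-D3(BJ)/def2-SVP in the gas phase is 19.0 kcal/mol above the minimum at the reactant end of the path, with C1-O3 at 2.50 Å (bond order 0.02), S2-C4 at 2.71 Å (0.11). At 99% of that stretch the path is not yet at its end: the energy there lies 10.6 kcal/mol above the minimum at the product end of the path. The step has a reaction energy in electronic energy between the minima at the two ends of the path at B3LYP-D3(BJ)/def2-SVP in the gas phase that comes to 8.4 kcal/mol. For steps of this kind the more reliable ωB97M-V/def2-TZVP puts the reaction energy about 9 kcal/mol higher than B3LYP-D3(BJ)/def2-SVP does, which would make it about +17 kcal/mol for this step.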